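The forecaster could see the structures, the bonds that change, the level of theory and the medium, and it could see no number of the calculation. Drawn with labels on the reacting atoms, the step is `COC(=O)[C:9]1=[C:8](C2CC2)[CH2:7][O:2][C:1](=O)[CH2:5]1>>COC(=O)[C:9]([C:8](C1CC1)=[CH2:7])=[CH2:5].O=[C:1]=[O:2]`.

As drawn, from left to right, this step is a retro-hetero-Diels-Alder loss of carbon dioxide from a 3,6-dihydro-2-pyranone to a diene.

What must change? The reactant holds a six-membered ring. C1 is a carbonyl carbon bonded to O2 and C5, C7 is a methylene carbon bonded to O2 and C8, and a double bond joins C8 to C9. C9 carries the ester group and C8 the cyclopropyl group. On the right of the arrow stand carbon dioxide and a diene whose four-carbon chain runs C5, C9, C8, C7. So C5-C1 and C7-O2 break, C5-C9, C8-C7 and O2-C1 each rise to a double bond, and C9-C8 drops to a single bond.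

How high should the barrier be? The forecaster reasoned that two sigma bonds must be stretched before the new pi bonds pay anything back, so the step should be slow. The forecaster expected the ester group on C9 to conjugate with the developing diene. It mistakenly thought the cyclopropyl group on C8 would donate into any positive character building at C7 as C7-O2 lengthened; C8 is the middle carbon of the allyl unit, so a group there is not conjugated with that charge. Taking both effects as real, the forecaster judged that they would lower the barrier only moderately.

How far should each bond stretch? The forecaster reasoned that C7-O2 would be the weaker and more polarizable bond, and that it should stretch further at the transition state. The carboxylate-like fragment and the allylic system should both support the heterolytic side of that cleavage. The forecaster expected C5-C1 to lag.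

What should the transition state look like? The forecaster concluded that it would be central, since both bonds should be stretched to a like degree and a very stable small molecule would be released.

Now the calculation, and the carbon-carbon bond. The path begins with a C5-C1 distance of 1.52 Å at the reactant end of the path, and the saddle point has a C5-C1 distance of 1.77 Å at the transition state. The forecast of 2.10 Å for C5-C1 came out 0.33 Å too long.

What of the carbon-oxygen bond? Here the path starts from a C7-O2 distance of 1.42 Å at the reactant end of the path and arrives at a C7-O2 distance of 2.18 Å at the transition state. The forecast of 2.25 Å for C7-O2 came out 0.07 Å too long, which counts as a hit.

How high is the climb to this structure? For the energies, the level is ωB97M-V/def2-TZVP//B3LYP-D3(BJ)/def2-SVP in the gas phase and the energies are given in electronic energy, unless something else is named; a barrier is counted from the minimum at the reactant end of the path. Products and reactant stand apart by a 1.3 kcal/mol reaction energy in electronic energy between the minima at the two ends of the path at ωB97M-V/def2-TZVP//B3LYP-D3(BJ)/def2-SVP in the gas phase. For the crossing itself the calculation gives a barrier of 50.0 kcal/mol in electronic energy above the minimum at the reactant end of the path at ωB97M-V/def2-TZVP//B3LYP-D3(BJ)/def2-SVP in the gas phase. The blind forecast of 38.0 kcal/mol for the barrier in electronic energy above the minimum at the reactant end of the path at ωB97M-V/def2-TZVP//B3LYP-D3(BJ)/def2-SVP in the gas phase came out 12.0 kcal/mol too low.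

Is there any intermediate on the way? The path runs in one stage.

How far has each bond come at the saddle point? Bond orders are Wiberg bond orders in the IAO basis and charges are IAO charges, at B3LYP-D3(BJ)/def2-SVP. The two breaking bonds show a bond order of 0.60 for C5-C1 at the transition state and a bond order of 0.28 for C7-O2. The bonds of the forming diene have a bond order of 1.28 for C5-C9 and a bond order of 1.47 for C8-C7. Around the rest of the ring the same structure has a bond order of 1.52 for O2-C1 and a bond order of 1.35 for C9-C8. C5-C1 has covered 37% of the way to its product bond order, and C7-O2 has covered 70% of the way to its product bond order. The two bonds are thus stretched less evenly than the forecaster's guess of a like degree implied. Along the path C5-C1 lags behind C7-O2. On average the two breaking bonds stand at 54% of their change in bond order at the transition state, and the structure has a synchronicity of 0.70 at the transition state. The blind forecast that the transition state would be central holds: this is a central transition state.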